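`CC(=O)O/[CH:9]=[CH:7]\[CH2:4][O:5][C:2]#[N:3]>>CC(=O)O[C@H:9]([CH:7]=[CH2:4])[N:3]=[C:2]=[O:5]`

`CC(C)O/[CH:9]=[CH:7]\[CH2:4][O:5][C:2]#[N:3]>>CC(C)O[C@@H:9]([CH:7]=[CH2:4])[N:3]=[C:2]=[O:5]`

Read from left to right, both reactions drawn here are of one class: each is a [3,3]-sigmatropic rearrangement of an allylic cyanate or thiocyanate to an isocyanate or isothiocyanate.

Both reactions share one chain of six atoms, in the order C9, C7, C4, O5, C2, N3. In the acetoxy member and the isopropoxy member alike, C9 and C7 are joined by a double bond, C4 is a methylene carbon, O5 links C4 to C2, and C2 is triple-bonded to N3. Each starting molecule is an allylic cyanate. The bond changes are shared as well. A new bond forms between N3 and C9, and the O5-C4 bond breaks. C4-C7 rises to a double bond, C7-C9 drops to a single bond, C2-O5 rises to a double bond, and N3-C2 drops to a double bond. At the transition state the reacting atoms form a ring of six atoms.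

One group differs, and it sits on C9, the carbon that takes the new bond to N3. The acetoxy member carries an acetoxy group there, the isopropoxy member an isopropoxy group, each bound to C9 through an oxygen atom. Each product is an isocyanate: C9 bears that group, a hydrogen, N3 of the unit N3, C2, O5, and a vinyl group made of C7 and C4.

Both members' barriers are counted from the reactant at its lowest located minimum; the energies in both media rest on the geometries optimised in the gas phase; at 1.0 kcal/mol or less a gap counts as too close to call; all barriers here are electronic energies from one level, B3LYP-D3(BJ)/def2-SVP.

The acetoxy member comes to a barrier of 14.3 kcal/mol in the gas phase, the isopropoxy member to one of 9.3 kcal/mol; the gap is 5.0 kcal/mol, and the lower barrier is the isopropoxy member's.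

The barriers in a conductor-like polarizable continuum model of toluene are 12.8 kcal/mol for the acetoxy member and 7.5 kcal/mol for the isopropoxy member: the isopropoxy member has the lower barrier, by 5.3 kcal/mol.

Between the gas phase and the conductor-like model of toluene the two barriers move by -1.5 kcal/mol (the acetoxy member) and -1.8 kcal/mol (the isopropoxy member); the gap between the two, counted as the isopropoxy member's barrier less the acetoxy member's, changes from -5.0 kcal/mol to -5.3 kcal/mol, by 0.3 kcal/mol.

With 212 pairs of 155 reactions of this class counted, by size, the median move is 0.6 kcal/mol for a barrier and 0.4 kcal/mol for a gap, and eight gaps of ten move by 1.0 kcal/mol or less; taken over the 144 pairs whose gap is called in the gas phase: the same order in the conductor-like model of toluene in 140, the other order in none, too close to call in 4; this pair is among those counted.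

Where a further pair of the class comes in, carry the gap over from the gas phase to the conductor-like model of toluene unchanged and allow 1.0 kcal/mol, which covers eight cases of ten; the barriers themselves move somewhat further: 0.6 kcal/mol in the median against 0.4 kcal/mol, less than twice as far; none of these numbers says how accurate the continuum model is.

Here the gap moves by 0.3 kcal/mol, which is within the allowance of 1.0 kcal/mol; and the order stands: the lower barrier is the isopropoxy member's in the gas phase and in the conductor-like model of toluene.

How often such an estimate holds was counted on some computed cases of the class; for further cases it may hold less often.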